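The reaction as drawn is `CS[C@@H]1C[C@H:1]2[C:4](=O)[O:3][C@@H:9]1[CH:6]=[CH:5]2>>O=[C:4]=[O:3].CS[C@@H]1C[CH:1]=[CH:5][CH:6]=[CH:9]1`.

The step drawn here, read from left to right, is a retro-Diels-Alder loss of carbon dioxide from the bicyclic adduct of a 2-pyrone and an alkene.

C1 carries one hydrogen, the carbonyl carbon C4 of the ester group and the alkene carbon C5, and its fourth neighbour is a ring methylene group. C9 carries one hydrogen, the ester oxygen O3 and the alkene carbon C6, and its fourth neighbour is the ring carbon that bears the methylthio group. The reactant is a bicycle with C1 and C9 as its bridgeheads, joined by three bridges of two atoms each: C4 and O3, C5 and C6, and the methylene carbon with the sulfur-bearing carbon. The ester bridge is the part that leaves: C1-C4 breaks and C9-O3 breaks, and C4 and O3 depart in carbon dioxide, where O3-C4 rises to a double bond. In the six-membered carbocycle left behind, C1-C5 rises to a double bond, C6-C9 rises to a double bond, and C5-C6 drops to a single bond. The product ring is a conjugated cyclohexadiene.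

The zero of every barrier is the reactant at its lowest located minimum; the level is B3LYP-D3(BJ)/def2-SVP throughout, and the kind of energy is electronic; every structure stays as optimised in the gas phase; a solvent model changes the energy alone. This step's barrier is 29.6 kcal/mol in the gas phase and 27.2 kcal/mol in a conductor-like polarizable continuum model of acetonitrile: the change of medium shifts the barrier by -2.4 kcal/mol. In the class as counted, 400 steps, the median of the shifts is -1.8 kcal/mol, and -2.4 kcal/mol to -0.8 kcal/mol is the span of eight in ten; this step, itself counted, lies at the lower edge of that span. When a further step of the class is taken up, the barrier in the gas phase less 1.8 kcal/mol serves as the estimate of the one in the conductor-like model of acetonitrile; the margin on that is 1.0 kcal/mol, the span's greatest distance from the median; the margin tells how well the one medium's barrier can stand in for the other's, nothing on the continuum model's accuracy; the margin of this class is larger than half of its median shift (1.0 kcal/mol against 1.8 kcal/mol): in eight of ten counted steps the barrier shifts the same way, by -2.4 kcal/mol at one end and -0.8 kcal/mol at the other. Worked through for this step, 29.6 kcal/mol less 1.8 kcal/mol equals 27.8 kcal/mol, while the conductor-like model of acetonitrile gives 27.2 kcal/mol, a distance of 0.6 kcal/mol, inside the margin; without the 1.8 kcal/mol of the rule the gap is 2.4 kcal/mol. This step's gas-phase barrier is better taken from ωB97M-V/def2-TZVP, which on the same geometries gives 37.3 kcal/mol.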